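Bonds to make in `Fc1ccccc1[C:9]#[N+:5][S-:8].C[CH:2]=[CH2:1]>>C[C@H:2]1[S:8][N:5]=[C:9](c2ccccc2F)[CH2:1]1`: C9-C1 and S8-C2. The step drawn here, read from left to right, is a 1,3-dipolar cycloaddition of a nitrile sulfide to an alkene.

Left side first. The nitrile sulfide is a three-atom chain, C9, N5, S8: C9 is triple-bonded to N5, N5 carries the formal plus charge, and S8, at the end of the chain, carries the formal minus. C9 also holds a phenyl ring with one fluorine on the ring carbon next to the point of attachment. The other molecule is propene: C1 is the methylene end, C2 bears one hydrogen and the methyl group, and C1-C2 is the double bond.

Right side: one neutral molecule, a five-membered ring of sulfur, nitrogen and three carbons. C9-C1 joins the aryl-bearing carbon to the methylene end, and S8-C2 joins sulfur to the methyl-bearing carbon. No drawn connection between atoms is lost outright: C1-C2 drops to a single bond, and C9-N5 is drawn triple on the left and double on the right. The formal charges on N5 and S8 are gone. C2 is a stereocentre in the product, drawn as one configuration, with hydrogen, the methyl group, S8 and C1 on it.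

A reaction energy is the difference between the separate, relaxed molecules of the two sides; the two levels differ in how the energy is computed, not in the structures: the geometries are those of B3LYP-D3(BJ)/def2-SVP; all energies are electronic energies in the gas phase. From B3LYP/def2-SVP to B3LYP-D3(BJ)/def2-SVP this step's reaction energy goes from -37.6 kcal/mol to -45.8 kcal/mol; the shift is -8.2 kcal/mol. For this class (792 counted steps), the shift has its median at -10.1 kcal/mol; -11.9 kcal/mol to -8.1 kcal/mol holds eight of ten; this step, one of those counted, lies inside that span. For a further step in this class, its reaction energy at B3LYP/def2-SVP less 10.1 kcal/mol stands for the one at B3LYP-D3(BJ)/def2-SVP, usually to within 2.0 kcal/mol (how far that span reaches from its median); such a margin covers the move from one level to the other and says nothing of the error left at the second. Applied to this step, the rule turns -37.6 kcal/mol into -47.7 kcal/mol (less 10.1 kcal/mol); the value computed at B3LYP-D3(BJ)/def2-SVP is -45.8 kcal/mol; the difference, 1.9 kcal/mol, is inside the margin.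

How often such an estimate holds was counted on some computed cases of the class; for further cases it may hold less often.

B3LYP-D3(BJ)/def2-SVP puts this step's reaction energy too high: on the same geometries ωB97M-V/def2-TZVP gives -53.3 kcal/mol.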